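What can be said for certain with no number at hand? What the structures show, and here they are: `[CH2:5]=[CH:1][O-:6].CC[C:4](=[CH2:3])[C:9](=O)OC>>CC/[C:4]([CH2:3][CH2:5][CH:1]=[O:6])=[C:9](\[O-])OC`.

As drawn, from left to right, this step is a Michael addition of an enolate or phenolate through carbon.

A careful reader starts by separating what the drawing gives from what it withholds. On the left stand two separate molecules. In one, C5 is a methylene end doubly bonded to C1, C1 carries O6, and O6 bears the formal negative charge. In the other, C3 is a methylene end doubly bonded to C4, and C4 bears an ethyl group and the methyl ester group, whose carbonyl carbon is C9. On the right stands one molecule. A chain runs from C4 through C3 and C5 to C1, and C1 ends that chain in a double bond to O6. O6 carries no formal charge there. The negative charge stands on an oxygen attached to C9, and C9 also keeps its methoxy group.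

The bonds that change can be read off the two sides. C5-C3 is the new bond, and it is the one bond that forms. C1-O6 rises to a double bond. C4-C9 rises to a double bond. C5-C1 drops to a single bond. C3-C4 drops to a single bond. The bond from C9 to its carbonyl oxygen drops to a single bond. No bond breaks outright. C5 thus ends singly bonded to C1 and C3, and C3 ends singly bonded to C4 and C5.

That is all a drawing can tell. It holds no energy and no distance along the way, and each of those has to be asked for separately. How high does the transition state stand? Where on the path does it lie? And how do the two ends of the path compare in energy?

Two conventions have to be on the table for any answer. The level is B3LYP-D3(BJ)/ma-def2-SVP (with p functions on hydrogen) in a conductor-like polarizable continuum model of dimethyl sulfoxide and the energies are given in electronic energy, unless something else is named; a barrier is counted from the complex of the two partners; the geometries were optimised in that medium too. By bond order is meant the Wiberg bond order in the IAO basis.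

Where do C5 and C3 stand on the reactant side of the stretch in which the bonds change, and what is the energy there? At 1% of the stretch of the path in which the bonds change the electronic energy at B3LYP-D3(BJ)/ma-def2-SVP (with p functions on hydrogen) in a conductor-like polarizable continuum model of dimethyl sulfoxide is 2.7 kcal/mol above the complex of the two partners, with C5-C3 at 2.89 Å (bond order 0.05).

Now to the top of the climb, and to its position. The transition state comes at 61% of the stretch of the path in which the bonds change, and judged by how far the bond changes have come, the transition state is central.

Position alone says nothing of height, which has to be asked for in its own right. The calculation finds a barrier in electronic energy above the complex of the two partners at B3LYP-D3(BJ)/ma-def2-SVP (with p functions on hydrogen) in a conductor-like polarizable continuum model of dimethyl sulfoxide that comes to 7.1 kcal/mol. A second method gives a barrier in electronic energy above the complex of the two partners at ωB97M-V/def2-TZVP//B3LYP-D3(BJ)/ma-def2-SVP (with p functions on hydrogen) in a conductor-like polarizable continuum model of dimethyl sulfoxide that comes to 13.8 kcal/mol.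

How many stages does the path have? The path has a single stage.

And where does the new bond pass the midpoint of its change? C5-C3 is half changed at 67% of the stretch of the path in which the bonds change.

One more look at the same pair of carbons is needed, on the far side of the transition state: what distance and what bond order do they show there? At 98% of the stretch of the path in which the bonds change the electronic energy at B3LYP-D3(BJ)/ma-def2-SVP (with p functions on hydrogen) in a conductor-like polarizable continuum model of dimethyl sulfoxide is 2.9 kcal/mol below the complex of the two partners, with C5-C3 at 1.68 Å (bond order 0.88).

The point at 98% of that stretch is not the path's end: its energy stands 2.8 kcal/mol above the minimum at the product end of the path. The calculation gives a reaction energy of -5.7 kcal/mol in electronic energy between the minima at the two ends of the path at B3LYP-D3(BJ)/ma-def2-SVP (with p functions on hydrogen) in a conductor-like polarizable continuum model of dimethyl sulfoxide.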